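Groups first, read straight off the drawing of `C=[C:4](C/[C:1](C)=[C:5](\N)O)[NH2:3]>>C=[C:4]1C[C:1]1(C)[C:5](N)(O)[NH2:3]`: C4 carries the amino group N3 and a terminal methylene, C1 carries a methyl group, and C5 carries an amino group and a hydroxy group. The steps of one class all share one pattern of changing bonds between the same elements; in this step a carbon-carbon bond forms, a carbon-nitrogen bond forms, a carbon-nitrogen bond breaks and a carbon-carbon double bond becomes a single bond; the members are steps that start from one molecule, taken from two public data sets and computed anew. In the steps of one class the same bonds change and the same ones share an atom; the members have at most 10 non-hydrogen atoms.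

The reactant is an open chain of five carbons with one methyl branch and no ring. It has two carbon-carbon double bonds, one from C4 to its methylene end and one between C1 and C5. A single methylene carbon links C4 to C1, so these two carbons share a neighbour. Reactant and product are isomers. C1-C4 is the new carbon-carbon bond, and it closes a ring of three carbons with that linking methylene. C4-N3 breaks and C5-N3 forms, which moves the amino group N3 from C4 over to C5. C5-C1 drops to a single bond. At the saddle point the reacting atoms C1, C4, N3 and C5 form a ring of four atoms. In the product, C5 bears two amino groups and the hydroxy group, and C1 is a ring carbon bearing the methyl group and C5.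

Gas phase, electronic energies, barriers from the minimum at the reactant end of the path; the geometries come from B3LYP-D3(BJ)/def2-SVP. This step's barrier reads 79.5 kcal/mol at B3LYP-D3(BJ)/def2-SVP and 76.5 kcal/mol at ωB97M-V/def2-TZVP, a move by -3.0 kcal/mol. Over 182 steps of the class, computed alike, that change has a median of -1.7 kcal/mol; its middle eight tenths run from -3.8 kcal/mol to +2.4 kcal/mol: this step lies inside that span. Here the allowance outweighs the class's median move, -1.7 kcal/mol; for a next step computed alike expect the barrier at ωB97M-V/def2-TZVP within 4.1 kcal/mol of its barrier at B3LYP-D3(BJ)/def2-SVP plus the class's median: in the class itself that held for eight of ten or more of the steps. With nothing added this step's barriers at B3LYP-D3(BJ)/def2-SVP and at ωB97M-V/def2-TZVP lie 3.0 kcal/mol apart; adding the median gives 77.8 kcal/mol and leaves 1.3 kcal/mol: within the allowance. The 182 steps counted include this step.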